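Bonds first, on this step: `CCC[C:9]([CH:2]=[CH2:3])=[CH2:4].FC(F)[CH:8]=[O:7]>>CCC[C:9]1=[CH:2][CH2:3][O:7][C@@H:8](C(F)F)[CH2:4]1`. I have two bonds to make, C4-C8 and C3-O7, and no bond to break outright. C8-O7 drops to a single bond. C2-C3 drops to a single bond. C4-C9 drops to a single bond. C9-C2 rises to a double bond. I check that against the product as drawn. Its ring holds six atoms: C9, C2, C3, O7, C8 and C4. C8 keeps the difluoromethyl group. C9 keeps the propyl chain.

As drawn, from left to right, this step is a hetero-Diels-Alder reaction of a diene with a heterodienophile.

The saddle point I am looking at is the exo one, with the reacting atoms in a ring of six. That saddle point and the minima on both sides were optimised at B3LYP-D3(BJ)/def2-SVP. Every other level is a single point on those geometries. I fix my convention now: unless something else is named, an energy here is an electronic energy at B3LYP-D3(BJ)/def2-SVP in the gas phase and a barrier is counted from the separated molecules. Two questions stay open. What does each other level do to the barrier? And how high is the barrier at each of them?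

I take the shifts one level at a time. I begin by keeping the functional and changing only the basis set. In electronic energy in the gas phase, the change from B3LYP-D3(BJ)/def2-SVP to B3LYP-D3(BJ)/6-31G(d)//B3LYP-D3(BJ)/def2-SVP moves the barrier, counted from the separated molecules, by 0.6 kcal/mol: the two values count as about the same. The next level has another functional and another basis set. In electronic energy in the gas phase, the change from B3LYP-D3(BJ)/def2-SVP to M06-2X/6-311+G(d,p)//B3LYP-D3(BJ)/def2-SVP raises the barrier, counted from the separated molecules, by 5.3 kcal/mol. The level after that keeps this functional and changes the basis set. In electronic energy in the gas phase, the change from B3LYP-D3(BJ)/def2-SVP to M06-2X/def2-TZVP//B3LYP-D3(BJ)/def2-SVP raises the barrier, counted from the separated molecules, by 7.1 kcal/mol. Now comes a level with the basis set of the optimisation and another functional. In electronic energy in the gas phase, the change from B3LYP-D3(BJ)/def2-SVP to PBE0-D3(BJ)/def2-SVP//B3LYP-D3(BJ)/def2-SVP lowers the barrier, counted from the separated molecules, by 1.7 kcal/mol. One level remains. In electronic energy in the gas phase, the change from B3LYP-D3(BJ)/def2-SVP to ωB97M-V/def2-TZVP//B3LYP-D3(BJ)/def2-SVP raises the barrier, counted from the separated molecules, by 7.5 kcal/mol.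

Now the barriers themselves, in the same order. In the calculation, with the saddle point and the minima on both sides kept as optimised at B3LYP-D3(BJ)/def2-SVP, the barrier in electronic energy above the separated molecules in the gas phase comes to 9.5 kcal/mol at B3LYP-D3(BJ)/def2-SVP, 8.9 kcal/mol at B3LYP-D3(BJ)/6-31G(d), 14.8 kcal/mol at M06-2X/6-311+G(d,p), 16.6 kcal/mol at M06-2X/def2-TZVP, 7.8 kcal/mol at PBE0-D3(BJ)/def2-SVP and 17.0 kcal/mol at ωB97M-V/def2-TZVP.

What about the far end of the path? I go through the reaction energies in that order too. My list opens with a reaction energy of -36.4 kcal/mol at B3LYP-D3(BJ)/def2-SVP in the gas phase, in electronic energy, between the separate, relaxed molecules of the two sides. Next I write down a reaction energy of -36.0 kcal/mol at B3LYP-D3(BJ)/6-31G(d)//B3LYP-D3(BJ)/def2-SVP in the gas phase, in electronic energy, between the separate, relaxed molecules of the two sides. Then comes a reaction energy of -35.8 kcal/mol at M06-2X/6-311+G(d,p)//B3LYP-D3(BJ)/def2-SVP in the gas phase, in electronic energy, between the separate, relaxed molecules of the two sides. After it stands a reaction energy of -34.6 kcal/mol at M06-2X/def2-TZVP//B3LYP-D3(BJ)/def2-SVP in the gas phase, in electronic energy, between the separate, relaxed molecules of the two sides. The next entry is a reaction energy of -44.9 kcal/mol at PBE0-D3(BJ)/def2-SVP//B3LYP-D3(BJ)/def2-SVP in the gas phase, in electronic energy, between the separate, relaxed molecules of the two sides. I close the list with a reaction energy of -34.0 kcal/mol at ωB97M-V/def2-TZVP//B3LYP-D3(BJ)/def2-SVP in the gas phase, in electronic energy, between the separate, relaxed molecules of the two sides.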